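I begin where the forecaster began, with the drawing: `c1oc(cc1)-c1nc2c(cc1-c1nc[n:1]cc1)c(N)n[nH]2.[CH2:3](C=C)[Br:8]>>o1cccc1-c1c(cc2c(n[nH]c2n1)N)-c1nc[n+:1]([CH2:3]C=C)cc1.[Br-:8]`. In kind, the step is an SN2 attack on an alkyl halide by a pyridine-type nitrogen. I read the labels and commit to what they say. N1 stands in a six-membered ring with a second ring nitrogen. That ring is attached to a fused system that carries an amino group and a furan ring. C3 is the methylene carbon of the allyl bromide, bonded to Br8. One bond forms and one breaks: N1-C3 forms, C3-Br8 breaks. The allyl double bond is drawn in both the reactant and the product. On the right N1 carries a formal positive charge and Br8 stands as an anion.

Now the forecaster's reasoning, step by step. The forecaster thought the step would have to pay for separating charge. It reasoned that this would make the transition state fairly late. The forecaster judged N1 a weak nucleophile, and it expected that to raise the barrier. The forecaster argued that the second ring nitrogen would draw density away from N1. Some relief should come from the fused system, which could donate density and spread the growing positive charge. The forecaster thought the amino group and furan ring would also stabilise the dipolar transition state. The allyl double bond should lower the barrier as well, and bromide should leave readily. Attraction between the partners should help too. With a fairly late transition state, C3-Br8 should be stretched well beyond its normal length. The forecaster expected N1-C3 to remain clearly longer than a finished bond, since the allyl group should permit a slack transition state.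

I stop reasoning here and open the calculation, one item at a time. Both geometries and energies were produced by the neural network potential OrbMol v2. Counting starts at the separate molecules, in gas-phase electronic energy, unless said otherwise.

How high is the step? The computation gives a barrier of 27.9 kcal/mol. The blind forecast of 19.0 kcal/mol for the barrier came out 8.9 kcal/mol too low. The path was traced from a single starting conformer.

I move on to the two bonds. GFN2-xTB yielded both the charges and the Wiberg bond orders.

And the bond to bromine? The calculation gives C3-Br8 at 1.96 Å at the reactant end of the path. Next comes a bond order of 0.39 for C3-Br8 in the transition structure, alongside C3-Br8 measuring 2.60 Å in the transition state. The guess of 2.50 Å for C3-Br8 turned out 0.10 Å too short.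

On to the new bond. The optimised product has N1-C3 of length 1.49 Å in the path's last minimum. The saddle point shows a bond order of 0.41 for N1-C3 at the transition state, alongside N1-C3 measuring 1.90 Å in the transition state. The forecast of 2.02 Å for N1-C3 came out 0.12 Å too long. The potential imitates ωB97M-V/def2-TZVPD.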